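How far along the way from open chain to ring does the saddle point of this step lie? The step as drawn is `c1ccc([N+:5]([CH-:3][CH:1]=[CH2:8])=[CH2:4])cc1>>c1ccc([N:5]2[CH:3]=[CH:1][CH2:8][CH2:4]2)cc1`. As drawn, from left to right, this step is a 1,5-electrocyclisation of a C-vinyl azomethine ylide.

The open chain holds five atoms that matter. N5 bears the formal positive charge and the phenyl ring, and a double bond joins it to the methylene end C4. N5 is also bonded to C3, which bears the formal negative charge. C3 is joined to C1, and a double bond links C1 to the methylene end C8. The product is a five-membered ring with the phenyl ring on its nitrogen. One bond forms, C4-C8, and no bond breaks. The drawing also demands a shift of the remaining bonds: N5-C4 drops to a single bond, C1-C8 drops to a single bond, and C3-C1 rises to a double bond.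

For the progress of these bonds, by bond order is meant the Wiberg bond order in the IAO basis, by charge the IAO charge, at B3LYP-D3(BJ)/def2-SVP. How long is the new bond at the saddle point, and how far has each bond moved there? The optimised saddle point, with a single imaginary frequency of 400i cm-1, has C4-C8 measuring 2.48 Å at the transition state. The closed ring has C4-C8 measuring 1.55 Å at the product end of the path. C4-C8 has made 31% of its change in bond order at the transition state, with a bond order of 0.44 for C4-C8. The three bonds of the shift carry a bond order of 1.26 for N5-C4, a bond order of 1.46 for C1-C8 and a bond order of 1.50 for C3-C1.

What happens to the charge on the two carbons that meet? The calculation assigns a charge of -0.33 e on C4 at the reactant end of the path and a charge of -0.28 e on C4 at the transition state. For the other end it assigns a charge of -0.36 e on C8 at the reactant end of the path and a charge of -0.33 e on C8 at the transition state.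

Where does this place the saddle point? The saddle point is early, and the path has a single stage.

How high is the barrier? Here the level is ωB97M-V/def2-TZVP//B3LYP-D3(BJ)/def2-SVP in the gas phase and the energies are given in electronic energy, unless something else is named; a barrier is counted from the minimum at the reactant end of the path. The calculation arrives at an 8.3 kcal/mol barrier in electronic energy above the minimum at the reactant end of the path at ωB97M-V/def2-TZVP//B3LYP-D3(BJ)/def2-SVP in the gas phase. Does a polar continuum alter this height? Going from the gas phase to the SMD (solvation model based on density) continuum model of acetonitrile at B3LYP-D3(BJ)/def2-SVP, in electronic energy, moves the barrier, counted from the minimum at the reactant end of the path, by 0.4 kcal/mol, which counts as about the same.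

Where does the step end? The ring closure comes out with a reaction energy of -47.7 kcal/mol in electronic energy between the minima at the two ends of the path at ωB97M-V/def2-TZVP//B3LYP-D3(BJ)/def2-SVP in the gas phase.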